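Which partner gives electrons in `Cl[Si:4]Cl.C[SiH:5](C)C1CCCC1>>C[Si:5](C)(C1CCCC1)[SiH:4](Cl)Cl`, and how high is the barrier?

Good question; let us take it slowly. Partner A is `Cl[Si:4]Cl`, which bears Si4, and partner B is `C[SiH:5](C)C1CCCC1`, which bears H5 and Si5. Begin with the frontier orbitals. Partner A has the HOMO of partner A at -7.5 eV at B3LYP-D3(BJ)/def2-SVP and the LUMO of partner A at -3.0 eV at B3LYP-D3(BJ)/def2-SVP. Partner B has the HOMO of partner B at -7.4 eV at B3LYP-D3(BJ)/def2-SVP and the LUMO of partner B at 1.1 eV at B3LYP-D3(BJ)/def2-SVP. Pair each filled orbital with the empty one across from it, and the gap from the HOMO of partner A to the LUMO of partner B at B3LYP-D3(BJ)/def2-SVP, 8.6 eV, is larger than the gap from the HOMO of partner B to the LUMO of partner A at B3LYP-D3(BJ)/def2-SVP, 4.4 eV.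

Now read the drawing. As drawn, from left to right, this step is an insertion of a silylene into the Si-H bond of a hydrosilane. Si4 bears two chlorine atoms and nothing else, while Si5 bears two methyl groups, a cyclopentyl ring and H5. Across the arrow, Si4-Si5 forms, Si4-H5 forms and Si5-H5 breaks. So three questions stand open: what do these three bonds look like at the saddle point, how far has each come, and which way has charge moved?

The saddle point, a structure with a single imaginary frequency of 345i cm-1, shows lengths of 2.47 Å for Si4-Si5 and 1.66 Å for Si4-H5 and 1.79 Å for Si5-H5 at the transition state. How far has each bond come? The charges are IAO charges and the bond orders are of Wiberg's kind, in the IAO basis, at B3LYP-D3(BJ)/def2-SVP. Si4-Si5 stands at 55% of its change in bond order at the transition state, Si4-H5 stands at 59% of its change in bond order, and Si5-H5 stands at 56% of its change in bond order. Si4-H5 and Si5-H5 are about equally far along at the transition state. And the charge? Partner B has given up 0.23 e of charge at the transition state, and partner A has taken up 0.23 e of charge at the transition state. Where on the path does this structure lie? This is a central transition state, and the path runs in one stage.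

Now the energies. Here the level is ωB97M-V/def2-TZVP//B3LYP-D3(BJ)/def2-SVP in the gas phase, energies are told in enthalpy and a barrier is measured from the complex of the two partners, save where something else is named. What does it cost to bend each partner into its shape at the saddle point? The electronic distortion energy of partner B at B3LYP-D3(BJ)/def2-SVP in the gas phase, 30.2 kcal/mol, is larger than that of partner A, 0.6 kcal/mol. Against that cost stands an electronic interaction energy of -20.0 kcal/mol between the two distorted partners at the transition state at B3LYP-D3(BJ)/def2-SVP in the gas phase. How high is the climb from the complex? The calculation gives a barrier of 18.8 kcal/mol at ωB97M-V/def2-TZVP//B3LYP-D3(BJ)/def2-SVP in the gas phase, in enthalpy, above the complex of the two partners. And where does the step end? It closes with a -25.6 kcal/mol reaction energy at ωB97M-V/def2-TZVP//B3LYP-D3(BJ)/def2-SVP in the gas phase, in enthalpy, between the minima at the two ends of the path.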